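`C[C:3](=[CH2:4])[C:5](CC#N)=[N+:2]=[N-:1]`

The methylene end C4 is double-bonded to C3; C3 carries a methyl group and is joined to C5; and C5 carries a cyanomethyl group and the two diazo nitrogens, with N2 attached to it and N1 at the end of the chain. The reaction is drawn as `C[C:3](=[CH2:4])[C:5](CC#N)=[N+:2]=[N-:1]>>C[C:3]1=[C:5](CC#N)[N:2]=[N:1][CH2:4]1`. The step drawn here, read from left to right, is a 1,5-electrocyclisation of a vinyldiazo compound to a 3H-pyrazole. The new bond C4-N1 closes a five-membered ring of C3, C5, N2, N1 and C4. In the same step C3-C5 rises to a double bond, and C4-C3 and C5-N2 each drop to a single bond.

How high is the saddle point between these two structures? And which of several possible numbers deserves the name of barrier: in which kind of energy, and counted from where? For what comes next, unless the sentence names something else, read every energy as electronic energy at ωB97M-V/def2-TZVP on geometries from B3LYP-D3(BJ)/def2-SVP in the gas phase and every barrier as measured from the reactant at its lowest located minimum. The bare electronic energy comes first, and the calculation gives a barrier of 25.2 kcal/mol at ωB97M-V/def2-TZVP//B3LYP-D3(BJ)/def2-SVP in the gas phase, in electronic energy, above the reactant at its lowest located minimum.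

Zero-point energy is the first term to enter, and the count then stands at a barrier of 24.1 kcal/mol at ωB97M-V/def2-TZVP//B3LYP-D3(BJ)/def2-SVP in the gas phase, in electronic energy with zero-point energy, above the reactant at its lowest located minimum. Going from electronic energy to electronic energy with zero-point energy at B3LYP-D3(BJ)/def2-SVP in the gas phase lowers the barrier, counted from the reactant at its lowest located minimum, by 1.1 kcal/mol. Enthalpy is the next kind, with a barrier of 23.6 kcal/mol at ωB97M-V/def2-TZVP//B3LYP-D3(BJ)/def2-SVP in the gas phase, in enthalpy, above the reactant at its lowest located minimum. Going from electronic energy to enthalpy at B3LYP-D3(BJ)/def2-SVP in the gas phase lowers the barrier, counted from the reactant at its lowest located minimum, by 1.6 kcal/mol. Free energy comes after it, and the saddle point stands at a barrier of 24.6 kcal/mol at ωB97M-V/def2-TZVP//B3LYP-D3(BJ)/def2-SVP in the gas phase, in free energy (harmonic, 1 atm), above the reactant at its lowest located minimum. Going from electronic energy to free energy (harmonic, 1 atm) at B3LYP-D3(BJ)/def2-SVP in the gas phase moves the barrier, counted from the reactant at its lowest located minimum, by 0.6 kcal/mol: the two values count as about the same.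

The treatment of low modes after Grimme gives each vibration an entropy between that of a harmonic oscillator and that of a free rotor, closer to the rotor the softer the vibration, while zero-point energy and enthalpy stay harmonic. With this treatment the calculation arrives at a barrier of 24.5 kcal/mol at ωB97M-V/def2-TZVP//B3LYP-D3(BJ)/def2-SVP in the gas phase, in free energy (low modes after Grimme, 1 atm), above the reactant at its lowest located minimum. Going from electronic energy to free energy (low modes after Grimme, 1 atm) at B3LYP-D3(BJ)/def2-SVP in the gas phase moves the barrier, counted from the reactant at its lowest located minimum, by 0.7 kcal/mol: the two values count as about the same.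

The standard state is the remaining term. On the molar scale the harmonic treatment gives a barrier of 24.6 kcal/mol at ωB97M-V/def2-TZVP//B3LYP-D3(BJ)/def2-SVP in the gas phase, in free energy (harmonic, 1 M), above the reactant at its lowest located minimum, and the treatment after Grimme gives a barrier of 24.5 kcal/mol at ωB97M-V/def2-TZVP//B3LYP-D3(BJ)/def2-SVP in the gas phase, in free energy (low modes after Grimme, 1 M), above the reactant at its lowest located minimum.

From which minimum of the reactant does the count start? The minimum at the reactant end of the path is a starting point of its own, and from it the saddle point stands at a barrier of 23.7 kcal/mol at ωB97M-V/def2-TZVP//B3LYP-D3(BJ)/def2-SVP in the gas phase, in electronic energy, above the minimum at the reactant end of the path.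

Where does the step lead? The step has a -18.3 kcal/mol reaction energy at ωB97M-V/def2-TZVP//B3LYP-D3(BJ)/def2-SVP in the gas phase, in electronic energy, between the minima at the two ends of the path. The step also shows a -11.9 kcal/mol reaction energy at B3LYP-D3(BJ)/def2-SVP in the gas phase, in electronic energy, between the minima at the two ends of the path.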